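`CC(C)(C)/[CH:6]=[CH:1]/C(=[OH+])[C:4](F)=[CH2:7]`

The question is which bonds change as this fluorinated cation closes a ring, and what barrier the step carries. A tert-butyl group sits on C6 and a fluorine on C4 in the reaction `CC(C)(C)/[CH:6]=[CH:1]/C(=[OH+])[C:4](F)=[CH2:7]>>CC(C)(C)[C@H:6]1[CH2:7][C+:4](F)C(O)=[CH:1]1`. As drawn, from left to right, this step is a Nazarov cyclisation.

The reactant is a cation with its formal positive charge on a protonated carbonyl oxygen. The carbonyl carbon, which has no label, stands between two carbon-carbon double bonds. On one side it is joined to C1, and C1 is double-bonded to C6. This double bond is drawn trans; C1 and C6 each carry one hydrogen, and the tert-butyl group is the other substituent on C6. On the other side the carbonyl carbon is joined to C4, and C4 is double-bonded to C7. C4 bears the fluorine, and C7 is a methylene end with two hydrogens. C6 and C7 are the two outer carbons of this five-carbon chain, and they are the atoms that meet.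

C7-C6 forms, joining the methylene end to the carbon with the tert-butyl group. C7-C4 drops to a single bond. C1-C6 drops to a single bond as well.

What is new in the product is a five-membered carbocycle. In it the former carbonyl carbon carries a hydroxyl group and a double bond to C1, the formal positive charge stands on C4, which keeps the fluorine, and C6 is a stereocentre.

Counted from the reactant at its lowest located minimum; in this class one molecule passes through the saddle point; all at B3LYP-D3(BJ)/def2-SVP in the gas phase, the geometries and harmonic frequencies too. Added here is the change in zero-point energy, the energy that a molecule's vibrations keep even at absolute zero. The barrier goes from 22.1 kcal/mol in electronic energy to 21.3 kcal/mol with zero-point energy: by -0.8 kcal/mol. In the 133 reactions counted for this class the median correction is -0.8 kcal/mol, four in five from -1.0 kcal/mol to -0.5 kcal/mol. A margin of 0.3 kcal/mol around the electronic barrier less 0.8 kcal/mol took in at least four in five of these reactions: keep it for a further reaction. Here: 21.3 kcal/mol with the median correction, 21.3 kcal/mol by the calculation: 0.0 kcal/mol apart, inside the margin.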